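The difluoromethyl member: `FC(F)[C:7](=[CH2:4])[N-:1][N+:5]#[C:2]c1ccccc1>>FC(F)[C:7]1=[N:1][N:5]=[C:2](c2ccccc2)[CH2:4]1`. The 2-fluorophenyl member: `Fc1ccccc1[C:7](=[CH2:4])[N-:1][N+:5]#[C:2]c1ccccc1>>Fc1ccccc1[C:7]1=[N:1][N:5]=[C:2](c2ccccc2)[CH2:4]1`. Read from left to right, both reactions drawn here are of one class: each is a 1,5-electrocyclisation of an N-vinyl nitrile imine.

The single change between the two structures is the group on C7: the difluoromethyl member carries a difluoromethyl group there, and the 2-fluorophenyl member carries a benzene ring with fluorine on the ring carbon ortho to the point of attachment. All other atoms are drawn alike in the two reactants. Each reactant is an open chain of five heavy atoms, C4, C7, N1, N5 and C2, with a phenyl ring on C2. C4 is a terminal methylene carbon, doubly bonded to C7. N1 carries a formal negative charge and N5 a formal positive charge, and N5 is triply bonded to C2.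

In both reactions the new bond is C2-C4, which joins the two ends of the chain, so a five-membered ring closes. No bond between two atoms breaks. C7-C4 drops to a single bond, N1-C7 rises to a double bond, and C2-N5 is drawn double in the product.

The varied group stands on C7, an atom outside the new bond but directly bonded to C4, one of its two ends. The products are neutral rings with no formal charges. In each ring the methylene carbon C4 lies between C2, which keeps the phenyl ring, and C7, which keeps the varied group.

The zero of both barriers is the reactant at its lowest located minimum; at 1.0 kcal/mol or less a gap counts as too close to call; one set of geometries, from B3LYP-D3(BJ)/def2-SVP, serves both kinds of energy, and the harmonic frequencies come from there too; the level B3LYP-D3(BJ)/def2-SVP and the gas phase apply to every barrier here; 298.15 K and 1 atm, ideal gas, are the conditions of the free energies.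

The barriers in electronic energy are 18.2 kcal/mol for the difluoromethyl member and 15.9 kcal/mol for the 2-fluorophenyl member: the two lie 2.3 kcal/mol apart, and the 2-fluorophenyl member has the lower barrier.

In free energy one finds a barrier of 18.8 kcal/mol for the difluoromethyl member and of 16.9 kcal/mol for the 2-fluorophenyl member; between the two lies a gap of 1.9 kcal/mol, the 2-fluorophenyl member being the lower.

The barriers move by +0.6 kcal/mol for the difluoromethyl member and by +1.0 kcal/mol for the 2-fluorophenyl member between electronic energy and free energy; with its sign, as the 2-fluorophenyl member's barrier less the difluoromethyl member's, the gap reads -2.3 kcal/mol and then -1.9 kcal/mol: a move of 0.4 kcal/mol.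

For the 86 pairs counted in this class, which 59 reactions make up, the sizes of the moves have these medians: 0.7 kcal/mol for a barrier, 0.4 kcal/mol for a gap; for eight of ten gaps the move is 0.6 kcal/mol or less; counted over the 41 pairs whose gap is called in electronic energy: the same order in free energy in 30, the other order in none, too close to call in 11; the count takes in this pair too.

Should a further pair of this class come up, the gap in free energy is usually found within 0.6 kcal/mol of the gap in electronic energy; the barriers themselves move somewhat further: 0.7 kcal/mol in the median against 0.4 kcal/mol, less than twice as far; these numbers leave aside how near the harmonic treatment comes to the truth.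

Worked on this pair: a move of 0.4 kcal/mol, within the allowance of 0.6 kcal/mol; the pair's order holds: the 2-fluorophenyl member has the lower barrier in electronic energy and in free energy.

How often such an estimate holds was counted on some computed cases of the class; for further cases it may hold less often.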